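The bonds to be made and broken stand in the reaction as drawn, `CC/[CH:1]=[CH:4]/[CH2:8][O:3][C:9](N(C)C)=[CH2:5]>>CC[C@@H:1]([CH2:5][C:9](N(C)C)=[O:3])[CH:4]=[CH2:8]`: C5-C1 forms and O3-C8 breaks. In the reactant, `[CH2:5]=[C:9]([O:3][CH2:8]/[CH:4]=[CH:1]/CC)N(C)C`, O3 links two carbon chains. On one side it is bonded to C9, which also carries the dimethylamino group and a double bond to the methylene end C5. On the other side it is bonded to the methylene C8, which is joined to C4. C4 and C1 share a double bond, drawn trans, and C1 carries the ethyl group. C5, C9, O3, C8, C4 and C1 therefore make up a chain of six atoms, and both ends of that chain, C5 and C1, are alkene carbons. With C5-C1 forming and O3-C8 breaking, the double bonds of the chain change places: C9-O3 rises to a double bond, C8-C4 rises to a double bond, C5-C9 drops to a single bond and C4-C1 drops to a single bond. No atom leaves the molecule, so reactant and product are isomers. The product, `[CH2:8]=[CH:4][C@@H:1](CC)[CH2:5][C:9](=[O:3])N(C)C`, is an amide: O3 is now the carbonyl oxygen on C9, and C5 is a methylene between C9 and C1. C1 has four different substituents, namely hydrogen, the ethyl group, C5 and the vinyl group made of C4 and C8, and it is drawn as a stereocentre. At the transition state the reacting atoms form a ring of six atoms in a chair shape, and the six bonds of this ring are the six that change. How high does this saddle point stand?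

Each number in a solvent rests on single points at the gas-phase geometries, in electronic energy at B3LYP-D3(BJ)/def2-SVP, and is set against the gas phase; the barrier is counted from the minimum at the reactant end of the path; up to 0.5 kcal/mol counts as about the same. The calculation finds a barrier of 18.9 kcal/mol in the gas phase. In the conductor-like model acetonitrile lowers the barrier by 0.3 kcal/mol and toluene lowers it by 0.1 kcal/mol: both count as about the same as in the gas phase. In SMD acetonitrile raises the barrier by 0.2 kcal/mol and toluene raises it by 0.1 kcal/mol: both count as about the same as in the gas phase. Which of the two continuum models is used, the conductor-like one or SMD, moves the barrier by no more than 0.5 kcal/mol for either solvent. Charges are IAO charges. The labelled atoms are C1, C4 and C8 of the former alkene chain, the oxygen O3, and C9 and C5 of the unit bearing the dimethylamino group; at them C5-C1 forms, O3-C8 breaks, C9-O3 and C8-C4 rise to double bonds, and C5-C9 and C4-C1 drop to single bonds. At the transition state the labelled atoms bear 0.14 e more charge, signs aside, than at the reactant end of the path. In every 100 steps computed alike whose labelled atoms bear over 0.10 e more charge, signs aside, at the transition state, acetonitrile in the conductor-like model lowers the barrier in 64, raises it in 16 and leaves it about the same in 20: this step belongs to the 20 with about the same barrier; in SMD acetonitrile leaves this step's barrier about the same.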